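The bonds to be made and broken stand in the labels of the reaction as drawn: `CC(C)[C:9](C)=[C:5]=O.FC(F)(F)[CH:2]=[O:7]>>CC(C)[C@:9]1(C)[C:5](=O)[O:7][C@@H:2]1C(F)(F)F`. As drawn, from left to right, this step is a [2+2] cycloaddition of a ketene with a carbonyl compound to a beta-lactone.

Two bonds have to be made, C9-C2 and C5-O7. Neither of the remaining changes is a bond broken outright: C9-C5 is a double bond in the ketene and drops to a single bond, and C2-O7 is a double bond in the carbonyl compound and drops to a single bond.

The ketene, `C[C:9](=[C:5]=O)C(C)C`, is a chain of three atoms joined by two double bonds: C9, C5 and an oxygen that carries no label. C9 is the substituted end of that chain, and it bears a methyl group and an isopropyl group. C5 is the middle atom, with no substituent of its own; it is bound to C9 on one side and to its oxygen on the other. The carbonyl compound, `[O:7]=[CH:2]C(F)(F)F`, is an aldehyde. Its carbonyl carbon C2 bears a hydrogen and a trifluoromethyl group, and its carbonyl oxygen is O7.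

The new C9-C2 bond joins the substituted end of the ketene to the aldehyde carbon, and the new C5-O7 bond joins the middle atom of the ketene to the aldehyde oxygen. The unlabelled oxygen takes part in none of these changes and remains on C5 as a carbonyl oxygen.

The product, `CC(C)[C@:9]1(C)[C:5](=O)[O:7][C@@H:2]1C(F)(F)F`, contains a new ring of four atoms, C9, C5, O7 and C2. C5 is now the carbonyl carbon of a cyclic ester, C9 now carries four carbon neighbours, and C2 now bears O7, C9, the hydrogen and the trifluoromethyl group. The drawing fixes the configuration at both C9 and C2.

B3LYP-D3(BJ)/def2-SVP, gas phase, for energies, geometries and harmonic frequencies alike; in this class two molecules meet at the saddle point, and both barriers count from the separated molecules. Added here is the change in zero-point energy, the energy that a molecule's vibrations keep even at absolute zero. The barrier goes from 18.1 kcal/mol in electronic energy to 19.4 kcal/mol with zero-point energy: by +1.3 kcal/mol. Four in five of 380 counted reactions of the class show a correction from +1.2 kcal/mol to +1.9 kcal/mol, median +1.6 kcal/mol. A margin of 0.4 kcal/mol around the electronic barrier plus 1.6 kcal/mol took in at least four in five of these reactions: keep it for a further reaction. For this reaction the sum is 19.7 kcal/mol, the computed barrier 19.4 kcal/mol: a gap of 0.3 kcal/mol, inside the margin.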